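`C[C@@:5]12CC[C@@H:6]([N:3]=[N:2]1)[N:9]=[N:7]2`

How does this bicyclic molecule lose dinitrogen, and how high is the barrier on the way?

Let us start with what the drawing shows. C5 carries a methyl group, and C6 carries a hydrogen. A bridge of two methylene groups joins these two carbons. Each of them also holds two nitrogens: C5 is bonded to N2 and N7, C6 to N3 and N9. N2 and N3 share a double bond, and so do N7 and N9. Here is the reaction as drawn: `C[C@@:5]12CC[C@@H:6]([N:3]=[N:2]1)[N:9]=[N:7]2>>C[C:5]1=[N:2][N:3]=[CH:6]CC1.[N:9]#[N:7]`. The step drawn here, read from left to right, is a retro-Diels-Alder loss of dinitrogen from the bicyclic adduct of an azine and an alkene. Read across the arrow, C5-N7 and N9-C6 break, while C5-N2 and C6-N3 each rise to a double bond and N3-N2 drops to a single bond. N7 and N9 leave as dinitrogen.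

From the structures alone the forecaster reasoned that the triple bond of dinitrogen would give the step a strong driving force. The transition state should then come early, close to the reactant in shape. The forecaster guessed a value for the barrier too. The forecaster reasoned that the methyl-bearing C5 would tolerate partial radical or cationic character better than C6. C5-N7 should therefore stretch ahead of N9-C6. The path should still run in one stage through a single transition state.

Now to the path itself. Unless something else is named, an energy here is an electronic energy at B3LYP-D3(BJ)/def2-SVP in the gas phase, and a barrier is counted from the minimum at the reactant end of the path. Charges are IAO charges and bond orders are Wiberg bond orders in the IAO basis. Keep your eye on C5-N7 and N9-C6 as we go. 5% into the stretch of the path in which the bonds change, the electronic energy at B3LYP-D3(BJ)/def2-SVP in the gas phase stands at 2.5 kcal/mol above the minimum at the reactant end of the path; C5-N7 is 1.58 Å long (bond order 0.86), N9-C6 is 1.55 Å long (0.89).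

Where does the transition state lie? The transition state comes at 31% of the stretch of the path in which the bonds change. The blind forecast that the transition state would be early does not hold: the two breaking bonds have made 42% of their change in bond order at the transition state, on average: by that measure (under 40% early, over 60% late) it is central; where it lies on the way, in per cent of the stretch, is another measure.

How high is the climb to it? The calculation gives a barrier of 13.0 kcal/mol in electronic energy above the minimum at the reactant end of the path at ωB97M-V/def2-TZVP//B3LYP-D3(BJ)/def2-SVP in the gas phase, next to a barrier of 9.8 kcal/mol in electronic energy above the minimum at the reactant end of the path at B3LYP-D3(BJ)/def2-SVP in the gas phase. The blind forecast of 24.0 kcal/mol for the barrier in electronic energy above the minimum at the reactant end of the path at B3LYP-D3(BJ)/def2-SVP in the gas phase was 14.2 kcal/mol too high.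

Do C5-N7 and N9-C6 change together or one after the other? The blind forecast that C5-N7 would change before N9-C6 along the path does not hold: along the path C5-N7 and N9-C6 change together. Bond by bond, C5-N7 is half changed at 35% of the stretch of the path in which the bonds change, and N9-C6 is half changed at 37% of that stretch.

And the path as a whole? The blind forecast that the path would run in one stage holds: along the path the bonds change in one stage.

Look again at C5-N7 and N9-C6. 52% into the stretch of the path in which the bonds change, the electronic energy at B3LYP-D3(BJ)/def2-SVP in the gas phase stands at 3.2 kcal/mol above the minimum at the reactant end of the path; C5-N7 is 2.03 Å long (bond order 0.27), N9-C6 is 2.01 Å long (0.29). The point at 52% of that stretch is not the path's end: its energy stands 38.2 kcal/mol above the minimum at the product end of the path. The step as drawn has a reaction energy in electronic energy between the minima at the two ends of the path at B3LYP-D3(BJ)/def2-SVP in the gas phase that comes to -35.0 kcal/mol.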